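Both paths start from the same two molecules, `O=[C:4]=[CH:2]Br` and `[O:6]=[CH:3]c1ccc(F)cc1`. In the first, C2 carries the bromine and is doubly bonded to C4, and C4 also carries a doubly bonded oxygen. In the second, C3 is the aldehyde carbon on the fluorinated benzene ring, doubly bonded to O6. Each new bond joins an atom of one molecule to an atom of the other: C2-C3 forms, and C4-O6 forms. C2-C4 drops to a single bond, and C3-O6 drops to a single bond. The product on either path is a lactone with a four-membered ring.

Where, then, is the fork? The list of changing bonds is the same on both paths, and the paths go by name. Bromine stays on C2 and the fluorinated ring stays on C3, and the two products differ in the configuration drawn at C2. One product is `O=C1O[C@H](c2ccc(F)cc2)[C@@H]1Br`, the cis lactone, reached by `O=[C:4]=[CH:2]Br.Fc1ccc([CH:3]=[O:6])cc1>>O=[C:4]1[C@@H:2](Br)[C@@H:3](c2ccc(F)cc2)[O:6]1`. The other is `O=C1O[C@H](c2ccc(F)cc2)[C@H]1Br`, the trans lactone, reached by `O=[C:4]=[CH:2]Br.Fc1ccc([CH:3]=[O:6])cc1>>O=[C:4]1[C@H:2](Br)[C@@H:3](c2ccc(F)cc2)[O:6]1`. How far have the two new bonds come at each transition state? How high is each barrier? And in what do the two transition states differ?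

Before any talk of progress along these bonds, the bond orders are of Wiberg's kind, in the IAO basis, at B3LYP-D3(BJ)/def2-SVP. The optimised structure on the first path has C2-C3 at 2.48 Å and C4-O6 at 1.67 Å at the transition state of the cis lactone path. Which of the two new bonds has come further here? At the transition state of the cis lactone path, C2-C3 is less advanced than C4-O6.

The second path has C2-C3 at 2.54 Å and C4-O6 at 1.60 Å at the transition state of the trans lactone path. And which of the two bonds has come further in this structure? At the transition state of the trans lactone path, C4-O6 is further along than C2-C3. Set side by side, the two paths are about the same in the mean share of their change in bond order that the two forming bonds have made and the synchronicity, all at the transition state.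

How high does each path reach from the common zero? Energies enter the account at this point. The level is ωB97M-V/def2-TZVP//B3LYP-D3(BJ)/def2-SVP in the gas phase and the energies are given in electronic energy, unless something else is named; a barrier is counted from the separated molecules. In the calculation, going from the trans lactone path to the cis lactone path raises the barrier in electronic energy above the separated molecules at ωB97M-V/def2-TZVP//B3LYP-D3(BJ)/def2-SVP in the gas phase by 3.1 kcal/mol, from 17.0 kcal/mol to 20.1 kcal/mol. The trans lactone path is favoured over the cis lactone path, of the paths computed.

How does the gap look with the energies of the geometry optimisation itself? The barrier in electronic energy above the separated molecules at B3LYP-D3(BJ)/def2-SVP in the gas phase on the cis lactone path, 13.9 kcal/mol, is higher than that on the trans lactone path, 10.5 kcal/mol. And what of the two products, measured against the starting molecules? The reaction energy in electronic energy between the separate, relaxed molecules of the two sides at ωB97M-V/def2-TZVP//B3LYP-D3(BJ)/def2-SVP in the gas phase on the trans lactone path, -32.7 kcal/mol, and that on the cis lactone path, -32.2 kcal/mol, are about the same.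

What, in the geometries, sets the two transition states apart? Begin with the new bond at O6. C4-O6 at the transition state of the trans lactone path, 1.60 Å, is shorter than that bond at the transition state of the cis lactone path, 1.67 Å. Then comes the new bond at C2. C2-C3 at the transition state of the trans lactone path, 2.54 Å, is longer than that bond at the transition state of the cis lactone path, 2.48 Å.

Does the barrier go along with the C2-C3 distance at the transition state in this pair?

In this pair the lower barrier in electronic energy above the separated molecules at ωB97M-V/def2-TZVP//B3LYP-D3(BJ)/def2-SVP in the gas phase goes with the longer C2-C3 distance at the transition state.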